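Which bonds have to be made and broken, and between which labelled atoms, in `CC(=O)OC[C:2]#[N+:6][CH-:4][C:9](C#N)=[CH2:3]>>CC(=O)OC[C:2]1=[N:6][CH:4]=[C:9](C#N)[CH2:3]1`?

As drawn, from left to right, this step is a 1,5-electrocyclisation of a C-vinyl nitrile ylide.

One bond has to be made, C2-C3, and none of the drawn bonds is broken outright.

What do the two ends of that new bond look like in the reactant? C2 carries a triple bond to N6 and, on its other side, an acetoxymethyl group. C3 is a methylene end, joined by a double bond to C9.

What lies between them? N6 bears the formal positive charge and is bonded to C4, which bears the formal negative charge and one hydrogen. C4 is bonded to C9, and C9 bears the cyano group.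

How do the other drawn bonds answer the new one? C2-N6 drops to a double bond, C9-C3 drops to a single bond, and C4-C9 rises to a double bond.

What is new in the product? It has a five-membered ring of C2, C3, C9, C4 and N6, and it bears no formal charges. C3 is now a ring methylene.

The geometries come from B3LYP-D3(BJ)/def2-SVP; the barriers, electronic energies in the gas phase, count from the reactant at its lowest located minimum. Between B3LYP/def2-SVP and B3LYP-D3(BJ)/def2-SVP this step's barrier moves by -0.8 kcal/mol: from 13.5 kcal/mol to 12.7 kcal/mol. The moves of 145 steps computed alike in its class have the median -1.1 kcal/mol; between -2.5 kcal/mol and -0.3 kcal/mol fall eight of ten moves: this step lies inside that span. The steps scatter around the class's median move, -1.1 kcal/mol, by more than its size, so mind the allowance first; for a next step of this class computed alike, add the class's median to its barrier at B3LYP/def2-SVP and allow 1.4 kcal/mol either way for the barrier at B3LYP-D3(BJ)/def2-SVP: in eight of ten cases or more a counted step stayed within the allowance. Left as it stands, this step's 13.5 kcal/mol at B3LYP/def2-SVP lies 0.8 kcal/mol from its barrier at B3LYP-D3(BJ)/def2-SVP; with the median added the sum reads 12.4 kcal/mol and misses by 0.3 kcal/mol: within the allowance. None of the 145 steps counted is this step.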